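`C[S:7]Cc1ccco1.C[CH2:4][Br:2]`

Look at the groups before anything else, and start with the sulfur. S7 carries a methyl group and a methylene group that leads on to a furan ring. C4 is a methylene carbon with a methyl group and the bromine Br2 on it. Here is the reaction as drawn: `C[S:7]Cc1ccco1.C[CH2:4][Br:2]>>C[S@+:7](Cc1ccco1)[CH2:4]C.[Br-:2]`. The step drawn here, read from left to right, is a bimolecular alkylation of a sulfide by an alkyl halide to a sulfonium salt. You can read the changes straight off the drawing: S7-C4 forms and C4-Br2 breaks. Two neutral partners go in, and a sulfonium cation and a bromide anion come out.

What would you forecast from that alone? The forecaster reasoned that the sulfide would be a moderately good nucleophile and that bromide would leave well from a primary carbon. The forecaster concluded that the alkylation would be sluggish but feasible at room temperature. The forecaster thought the furfuryl group on S7 would raise the barrier a little. The forecaster expected a product-like transition state for a displacement that separates charge. The forecaster reasoned that C4-Br2 would change ahead of S7-C4. The forecaster expected a single saddle with no intermediate.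

Now follow the calculation along the path. Barriers are counted from the complex of the two partners; unless something else is named they are given in electronic energy, in a conductor-like polarizable continuum model of acetonitrile, at B3LYP-D3(BJ)/ma-def2-SVP (with p functions on hydrogen); the geometries were optimised in that medium too. By bond order is meant the Wiberg bond order in the IAO basis, by charge the IAO charge. Keep your eye on S7-C4 and C4-Br2. 25% into the stretch of the path in which the bonds change, the electronic energy at B3LYP-D3(BJ)/ma-def2-SVP (with p functions on hydrogen) in a conductor-like polarizable continuum model of acetonitrile stands at 12.4 kcal/mol above the complex of the two partners; S7-C4 is 2.78 Å long (bond order 0.13), C4-Br2 is 2.34 Å long (0.71).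

Where does the transition state lie? The transition state lies at 50% of the stretch of the path in which the bonds change. The blind forecast that the transition state would be late does not hold: judged by how far the bond changes have come at the transition state, 49% on average (under 40% early, over 60% late), the transition state is central; the per cent of the stretch says where it lies on the way, which is another measure.

How high is the climb? The calculation arrives at a barrier in electronic energy above the complex of the two partners at ωB97M-V/def2-TZVP//B3LYP-D3(BJ)/ma-def2-SVP (with p functions on hydrogen) in a conductor-like polarizable continuum model of acetonitrile that comes to 22.4 kcal/mol. The path itself has a barrier in electronic energy above the complex of the two partners at B3LYP-D3(BJ)/ma-def2-SVP (with p functions on hydrogen) in a conductor-like polarizable continuum model of acetonitrile that comes to 16.6 kcal/mol. The blind forecast of 21.0 kcal/mol for the barrier in electronic energy above the complex of the two partners at B3LYP-D3(BJ)/ma-def2-SVP (with p functions on hydrogen) in a conductor-like polarizable continuum model of acetonitrile lies 4.4 kcal/mol over the calculated value.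

And do the bonds change together or one after the other? C4-Br2 reaches half of its change at 44% of the stretch of the path in which the bonds change, and S7-C4 reaches half of its change at 57% of that stretch. The blind forecast that C4-Br2 would change before S7-C4 along the path has the numbers leaning in its favour: they put C4-Br2 ahead, though not by enough on every measure for a firm call.

And the shape of the path? The forecast that the path would run in one stage holds: the path runs in one stage.

Return to S7 and Br2 on the far side of the saddle. 98% into the stretch of the path in which the bonds change, the electronic energy at B3LYP-D3(BJ)/ma-def2-SVP (with p functions on hydrogen) in a conductor-like polarizable continuum model of acetonitrile stands at 2.7 kcal/mol above the complex of the two partners; S7-C4 is 1.98 Å long (bond order 0.88), C4-Br2 is 3.04 Å long (0.05). Note that at 98% of that stretch the path is not yet at its end: the energy there lies 10.6 kcal/mol above the minimum at the product end of the path. The whole step has a reaction energy of -7.9 kcal/mol in electronic energy between the minima at the two ends of the path at B3LYP-D3(BJ)/ma-def2-SVP (with p functions on hydrogen) in a conductor-like polarizable continuum model of acetonitrile.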